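Which bonds have to be made and broken in `CCC(=O)[C:5](/[CH:10]=[CH:9]\[CH:3]=[CH2:4])=[C:2]=[O:7]>>CCC(=O)[C:5]1=[CH:10][CH:9]=[CH:3][CH2:4][C:2]1=[O:7]`? As drawn, from left to right, this step is a six-electron ring closure of a dienylketene to a cyclohexa-2,4-dienone. Read the labels and you find one new bond, C2-C4, and nothing that comes apart outright: the other changes are changes of order between atoms that stay joined. What are you looking at on the left? An open chain. C2 is the central carbon of a ketene: it carries O7 and C5 and no hydrogen. C5 is the other ketene carbon, and it bears two substituents, a propanoyl group and the dienyl chain that runs C10, C9, C3, C4. Where does that chain end? At C4, a terminal methylene carbon with two hydrogens, double-bonded to C3. The double bond between C10 and C9 is drawn cis, with C5 and C3 on the same side. Now take the bonds in turn. C2-C4 forms. C2-C5 drops to a single bond, and C5-C10 rises to a double bond. C10-C9 drops to a single bond, and C9-C3 rises to a double bond. C3-C4 drops to a single bond. What is new on the right? A six-membered ring of carbon atoms, in which C2 is a ketone carbon bearing O7, C4 is a ring methylene, and C5 bears the propanoyl group. Both barriers count from the reactant at its lowest located minimum, at B3LYP-D3(BJ)/def2-SVP, with geometries and harmonic frequencies of that level, as an ideal gas at 298.15 K and 1 atm; in this class one molecule passes through the saddle point. To the electronic barrier are added the changes in zero-point energy and thermal enthalpy and the entropy term, which is minus the temperature times the change in entropy. This step's barrier goes from 10.8 kcal/mol in electronic energy to 13.4 kcal/mol in free energy: by +2.6 kcal/mol. Over 122 counted steps of the class: a median correction of +1.3 kcal/mol, +0.5 kcal/mol to +2.1 kcal/mol for four in five; this step's correction lies over that range. For a further step of the class: its electronic barrier plus 1.3 kcal/mol, margin 0.8 kcal/mol: enough in at least four of five counted steps. For this step the sum is 12.1 kcal/mol, the computed barrier 13.4 kcal/mol: a gap of 1.3 kcal/mol, outside the margin.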